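Drawn as `Fc1ccccc1[CH2:5][OH:6].C1CC1[N:8]=[CH2:4]>>Fc1ccccc1[CH:5]=[O:6].C1CC1[NH:8][CH3:4]` and `C1COC([CH2:5][OH:6])O1.C1CC1[N:8]=[CH2:4]>>C1COC([CH:5]=[O:6])O1.C1CC1[NH:8][CH3:4]`, the two reactions share the imine `[CH2:4]=[N:8]C1CC1` and differ in one group on the alcohol. On C5, the alcohol `[OH:6][CH2:5]c1ccccc1F` carries a 2-fluorophenyl ring and the alcohol `[OH:6][CH2:5]C1OCCO1` carries a 1,3-dioxolan-2-yl ring. Both drawings show the same changes: H5-C4 and H6-N8 form, H5-C5 and O6-H6 break, C5-O6 rises to a double bond and C4-N8 drops to a single bond. The varied group stands directly on C5, an atom whose bond to H5 breaks, and next to O6.

The forecaster reasoned that C5 would shed electron density as its hydrogen departed. Groups that stabilise a forming carbonyl and an electron-poor C5 should bring the barrier down. The forecaster expected the ring of the 2-fluorophenyl group to conjugate with the forming carbonyl, and it judged the effects of the ortho fluorine to be small beside that benefit. The 1,3-dioxolan-2-yl group should offer no such conjugation, and its two oxygens should withdraw density from C5. The forecaster concluded that the 2-fluorophenyl member should have the lower barrier, and it guessed a figure for the gap.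

Unless the sentence names something else, read every energy as electronic energy at ωB97M-V/def2-TZVP on geometries from B3LYP-D3(BJ)/def2-SVP in the gas phase and every barrier as measured from the separated molecules. The blind forecast that the 2-fluorophenyl member would have the lower barrier holds: the barrier in electronic energy above the separated molecules at ωB97M-V/def2-TZVP//B3LYP-D3(BJ)/def2-SVP in the gas phase for the 2-fluorophenyl member, 27.6 kcal/mol, is lower than that for the 1,3-dioxolan-2-yl member, 29.7 kcal/mol. On the size of the gap, the blind forecast of 3.0 kcal/mol for the gap by which the 2-fluorophenyl member would lie below the other, both barriers taken in electronic energy above the separated molecules at ωB97M-V/def2-TZVP//B3LYP-D3(BJ)/def2-SVP in the gas phase, came out 0.9 kcal/mol too large, which counts as a hit. In the calculation, the barrier in electronic energy above the separated molecules at ωB97M-V/def2-TZVP//B3LYP-D3(BJ)/def2-SVP in the gas phase of the 2-fluorophenyl member lies 2.1 kcal/mol below that of the 1,3-dioxolan-2-yl member.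

In the comparison of the transition states, by bond order is meant the Wiberg bond order in the IAO basis, by charge the IAO charge, at B3LYP-D3(BJ)/def2-SVP. The transition state is central in both members. The two members are about the same in the mean share of their change in bond order that the four forming and breaking bonds have made, the charge on H5, the charge on O6, the charge on H6, the charge on C4 and the charge on N8, all at the transition state.

The group stands on C5, and the inquiry begins with H5, the hydrogen on that carbon. At the transition state of the 2-fluorophenyl member, H5-C5 and H5-C4 are about equally far along, and H5-C5 and H5-C4 are about equally far along at the transition state of the 1,3-dioxolan-2-yl member. The hydroxyl hydrogen H6 is the other one in transit. At the transition state of the 2-fluorophenyl member, O6-H6 and H6-N8 are about equally far along, and at the transition state of the 1,3-dioxolan-2-yl member, O6-H6 and H6-N8 are about equally far along. Set against the transfer of H5, at the transition state of the 2-fluorophenyl member, O6-H6 is further along than H5-C5, and at the transition state of the 1,3-dioxolan-2-yl member, H5-C5 is less advanced than O6-H6. As for how evenly the bonds change, the synchronicity at the transition state of the 2-fluorophenyl member, 0.88, is larger than that at the transition state of the 1,3-dioxolan-2-yl member, 0.81. On the carbon that bears the group, the charge on C5 at the transition state of the 2-fluorophenyl member, 0.08 e, is more positive than that at the transition state of the 1,3-dioxolan-2-yl member, 0.05 e.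

For the end of the step, the reaction energy in electronic energy between the separate, relaxed molecules of the two sides at ωB97M-V/def2-TZVP//B3LYP-D3(BJ)/def2-SVP in the gas phase for the 1,3-dioxolan-2-yl member, -0.3 kcal/mol, is higher than that for the 2-fluorophenyl member, -8.7 kcal/mol. The barrier in electronic energy above the separated molecules at B3LYP-D3(BJ)/def2-SVP in the gas phase for the 1,3-dioxolan-2-yl member, 18.8 kcal/mol, is higher than that for the 2-fluorophenyl member, 17.0 kcal/mol.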